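`O=[C:1]1[CH2:4][C@:8](c2cccc(F)c2)(C(F)(F)F)[O:3]1>>O=[C:1]=[CH2:4].Fc1cccc([C:8](C(F)(F)F)=[O:3])c1`

`O=C(C(F)(F)F)[C@:8]1(C(F)(F)F)[CH2:4][C:1](=O)[O:3]1>>O=[C:1]=[CH2:4].O=C(C(F)(F)F)[C:8](C(F)(F)F)=[O:3]`

One class holds both reactions shown: taken from left to right as drawn, either one is a [2+2] cycloreversion of a beta-lactone to a ketene and a carbonyl compound.

The single change between the two structures is the group on C8: a 3-fluorophenyl group in the 3-fluorophenyl member, a trifluoroacetyl group in the trifluoroacetyl member. On the left-hand side of each reaction stands one molecule, a beta-lactone whose four-membered ring runs through C1, C4, C8 and O3; C1 carries the exocyclic carbonyl oxygen, and C8 carries a trifluoromethyl group besides the varied group. On the right-hand side stand two molecules: ketene, with C1 and C4 as its carbon atoms, and a carbonyl compound, with C8 as its carbonyl carbon and O3 as its carbonyl oxygen. In both members the ring is gone on the right-hand side, and the bond changes are the same: C4-C8 breaks and O3-C1 breaks. C4-C1 rises to a double bond, and C8-O3 rises to a double bond. The varied group sits directly on C8, an atom whose bonds change, on both sides of each reaction. In the 3-fluorophenyl member a ring carbon is the atom bonded to C8, and the fluorine stands further off, in the meta position of that ring; on the right-hand side this ring is attached to the carbonyl carbon of an aryl ketone. In the trifluoroacetyl member a carbonyl carbon is the atom bonded to C8, with its oxygen and its trifluoromethyl group further off; on the right-hand side that carbonyl group stands next to C8-O3, in a diketone with two adjacent carbonyl groups.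

The same structures, optimised at B3LYP-D3(BJ)/def2-SVP, are used for both kinds of energy, and the harmonic frequencies come from that level; only the kind of energy changes; level and medium stay B3LYP-D3(BJ)/def2-SVP and the gas phase; which member has the lower, that is the more negative, reaction energy is said only for differences above 1.0 kcal/mol; a reaction energy is, for both members, the difference between the separate, relaxed molecules of the two sides, left-hand side subtracted from right-hand side; free energy is meant at 298.15 K, with each molecule as an ideal gas at 1 atm; two product molecules have more free motion than the one reactant had, and only the free energy counts that gain of entropy.

The 3-fluorophenyl member has a reaction energy of 31.0 kcal/mol in electronic energy, the trifluoroacetyl member one of 37.5 kcal/mol: the 3-fluorophenyl member is lower in reaction energy by 6.5 kcal/mol.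

In free energy the 3-fluorophenyl member shows a reaction energy of 13.9 kcal/mol, the trifluoroacetyl member one of 19.8 kcal/mol; the two differ by 5.9 kcal/mol, with the 3-fluorophenyl member the lower.

Run the trifluoroacetyl member's reaction forwards and the 3-fluorophenyl member's backwards, on paper: the energy of that exchange is the trifluoroacetyl member's reaction energy less the 3-fluorophenyl member's.

Between electronic energy and free energy the shifts in reaction energy are -17.1 kcal/mol for the 3-fluorophenyl member, -17.7 kcal/mol for the trifluoroacetyl member; with its sign, the difference is +6.5 kcal/mol before and +5.9 kcal/mol after the change, 0.6 kcal/mol apart.

From 138 reactions of this class 170 pairs were formed and counted: a pair's difference changes by a median of 0.6 kcal/mol, against 17.6 kcal/mol for a reaction energy alone, both as sizes; in eight pairs out of ten the change is 1.1 kcal/mol or less; of 136 pairs with a lower member in electronic energy, that member is still the lower in free energy in 124, the other one in none, and the call is too close in 12; the pairs counted for the class include this pair.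

On a further pair from this class, the difference in free energy can be put equal to the one in electronic energy, a rule that is off by 1.1 kcal/mol or less eight times out of ten; of the 136 ranked pairs the ranking survives in 124; for a single reaction energy the median shift is 17.6 kcal/mol: at least twice a difference's 0.6 kcal/mol; what is measured is the change of the kind of energy, not the error of the harmonic treatment.

For this pair the rule is off by 0.6 kcal/mol, a miss within the 1.1 kcal/mol that covers eight pairs in ten; and the 3-fluorophenyl member keeps the lower reaction energy from electronic energy to free energy.

How often such an estimate holds was counted on some computed cases of the class; for further cases it may hold less often.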